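Two groups stand at the ends of a three-carbon chain in the reactant `C[SiH:8](C)[CH2:5]/[CH:4]=[CH:3]/[N+](=O)[O-]`: a dimethylsilyl group on the methylene carbon C5 and a nitro group on the alkene carbon C3. Between them lies C4, which bears one hydrogen and is joined to C3 by the double bond and to C5 by a single bond. C3 carries one hydrogen beside its nitro group, C5 two hydrogens beside silicon. Si8 itself holds two methyl groups and one hydrogen, and its fourth bond runs to C5. The nitrogen of the nitro group bears a formal positive charge and one of its oxygens a formal negative charge, so the molecule as a whole is neutral. The product is `C[SiH:8](C)[C@H:3]([N+](=O)[O-])[CH:4]=[CH2:5]`. There the dimethylsilyl group and the nitro group stand on one and the same carbon, C3, which also bears one hydrogen and C4. With four different substituents, C3 is a stereocentre in the product, and the drawing gives it one definite configuration. C4 and C5 now make up a vinyl group with C5 as a terminal methylene. Reactant and product contain the same atoms, so the two are isomers. The step drawn here, read from left to right, is a 1,3-silyl shift of an allylsilane. Four bonds change in this step. Si8-C3 forms, and this new bond joins silicon to the carbon that carries the nitro group. Si8-C5 breaks, and the methylene carbon C5 gives up its silicon. C5-C4 rises to a double bond. C4-C3 drops to a single bond. The double bond thus stands between C3 and C4 in the reactant and between C4 and C5 in the product. C3 goes from three neighbours to four, and C5 from four neighbours to three. Silicon keeps its two methyl groups and its hydrogen, and the nitro group stays on C3 throughout. What remains to be asked is how far the forming and the breaking bond have come at the saddle point of the path, and where this step stands among its like. At B3LYP-D3(BJ)/def2-SVP in the gas phase: electronic energies, counted from the minimum at the reactant end of the path; a bond's progress is the share made of its change in Wiberg bond order between the path's two ends. 42.8 kcal/mol is the barrier, +2.2 kcal/mol the reaction energy. At the saddle point Si8-C3 measures 2.43 Å (bond order 0.19) and Si8-C5 measures 2.51 Å (bond order 0.19). At the saddle point the two forming and breaking bonds have come 51% of their way on the mean; its class, 45 steps computed alike, has a median of 52%, with eight of ten from 50% to 54%: this step lies at the lower edge of that span, within a point of its end. Of these steps the half with a reaction energy of +4.2 kcal/mol or under has its saddle points at a median of 51%, the other half at 53%: in this class the bonds have come less far at the saddle points of the less uphill steps; this step is of the less uphill half. Three classes, computed alike and ordered by their median reaction energies, each with that median and, behind it, the median of how far the bonds have come at its saddle points: 206 steps of the kind a loss of carbon dioxide from a dioxazolone to an isocyanate (the Lossen type): -46.1 kcal/mol, 45%; 468 steps of the kind a 1,3-dipolar cycloaddition of an azide to an alkene: -20.4 kcal/mol, 35%; this step's own class, 45 steps: +4.2 kcal/mol, 52%. In 0 of every 100 steps of this step's class the bond that stands in Si8-C3's place is further along at the saddle point than the one in Si8-C5's, in 100 the other way round; in 0 the two are level or no call can be made; in this step Si8-C5 is the further along. Within 2 points of the median of this step's class: there lie eight of ten or more of its steps, and so much a next step of the class has to allow for; less far the less uphill that next step is.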